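Which frontier orbitals face each other in `C1CC1[C:6]#[CH:1].C[S:4][OH:9]>>C[S@@:4]([C:6](C1CC1)=[CH2:1])=[O:9]`? Partner A is `[CH:1]#[C:6]C1CC1`, which bears C1 and C6, and partner B is `C[S:4][OH:9]`, which bears H9, S4 and O9. Partner A brings the HOMO of partner A at -6.8 eV at B3LYP-D3(BJ)/def2-SVP and the LUMO of partner A at 0.9 eV at B3LYP-D3(BJ)/def2-SVP. Partner B brings the HOMO of partner B at -6.1 eV at B3LYP-D3(BJ)/def2-SVP and the LUMO of partner B at -0.1 eV at B3LYP-D3(BJ)/def2-SVP. Which pairing of a filled with an empty orbital lies closer? The two pairings come out as a gap of 6.8 eV from the HOMO of partner A to the LUMO of partner B at B3LYP-D3(BJ)/def2-SVP and a gap of 7.0 eV from the HOMO of partner B to the LUMO of partner A at B3LYP-D3(BJ)/def2-SVP.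

Now the structures. The terminal carbon C1 carries one hydrogen and C6 carries the cyclopropyl ring. In partner B, S4 bears a methyl group and O9, and O9 bears H9.

The step drawn here, read from left to right, is a syn addition of a sulfenic acid to an alkyne over five centres, giving the vinyl sulfoxide.

Which atoms have to change partners? H9 has to move from O9 to C1, and S4 has to bond to C6. C1-H9 and C6-S4 form, O9-H9 breaks, the single bond S4-O9 becomes a double bond, and the triple bond C1-C6 ends as a double bond.

How long are these bonds at the transition state, and how far has each come? By bond order is meant the Wiberg bond order in the IAO basis, by charge the IAO charge, at B3LYP-D3(BJ)/def2-SVP. The optimised saddle point has lengths of 1.44 Å for C1-H9 and 2.40 Å for C6-S4 and 1.17 Å for O9-H9 at the transition state. As bond orders, it has a bond order of 0.37 for C1-H9, a bond order of 0.36 for C6-S4 and a bond order of 0.51 for O9-H9. On average the three forming and breaking bonds stand at 40% of their change in bond order, and this is a central transition state.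

How even is the progress across the three bonds? The saddle point stands at a synchronicity of 0.96 at the transition state.

Does the hydrogen leave O9 and reach C1 as one motion? At the transition state, O9-H9 and C1-H9 are about equally far along. Along the path O9-H9 and C1-H9 change together, and the path runs in one stage.

Which partner gives electrons at this point? Partner B has given up 0.14 e of charge at the transition state, and partner A has taken up 0.14 e of charge at the transition state.

How high is the climb to this point? Energies are given in electronic energy at ωB97M-V/def2-TZVP//B3LYP-D3(BJ)/def2-SVP in the gas phase and a barrier is counted from the separated molecules, unless something else is named. Computed, the climb comes out as a barrier of 12.7 kcal/mol at ωB97M-V/def2-TZVP//B3LYP-D3(BJ)/def2-SVP in the gas phase, in electronic energy, above the separated molecules.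

What does it cost to bend each partner into this shape? The electronic distortion energy of partner A at B3LYP-D3(BJ)/def2-SVP in the gas phase, 18.7 kcal/mol, and that of partner B, 19.5 kcal/mol, are about the same. The 18.7 kcal/mol of electronic energy to distort partner A, the 19.5 kcal/mol of electronic energy to distort partner B and the electronic interaction energy of -31.4 kcal/mol between them add up to the barrier of 6.8 kcal/mol in electronic energy above the separated molecules at B3LYP-D3(BJ)/def2-SVP in the gas phase.

Where does the step end? In the calculation it ends with a reaction energy of -31.1 kcal/mol at ωB97M-V/def2-TZVP//B3LYP-D3(BJ)/def2-SVP in the gas phase, in electronic energy, between the separate, relaxed molecules of the two sides.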